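The forecaster had before it the two drawn structures, the list of bonds that change, and the level and medium of the calculation to come; it had no geometry, no energy and no bond order. The reactant is `CCC(=O)/C(N)=C/N` and the product is `CC[C@H](N)C(N)=C=O`. With labels on the reacting atoms the step is `C[CH2:4][C:9](=O)/[C:7](N)=[CH:6]/N>>C[CH2:4][C@H:6](N)[C:7](N)=[C:9]=O`. The ethyl group is attached through its methylene carbon C4 to the carbonyl carbon C9. C9 is joined to C7, which bears an amino group, and C7 is joined to C6, which bears the second amino group and one hydrogen. In the product the ethyl group stands on C6. C4-C6 forms and C4-C9 breaks, while the double bond drawn in the reactant on one side of C7 is drawn in the product on the other side of it. The bonds to hydrogen are the same in both drawings.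

The forecaster reasoned that a saturated carbon migrating across a unit of three carbons would have to bridge that unit and be bound in part to both of its ends. It thought such a migration of a primary alkyl group should be costly. The forecaster judged that the two amino groups would give some help. It also expected the product to lie above the reactant, and it reasoned that the barrier should exceed that difference. On the geometry, the forecaster argued that the bridging arrangement would keep the two partial bonds alike in length, and it expected C4-C6 to be the tighter of the two. As to where the saddle point lies along the path, the forecaster concluded that it should be central.

The geometry comes next. At the saddle point the reacting atoms C4, C9, C7 and C6 form a ring of four atoms, and the path runs in one stage. The bond being given up starts with C4-C9 measuring 1.52 Å at the reactant end of the path, and the optimised saddle point has C4-C9 measuring 2.13 Å at the transition state. For this breaking bond, the forecast of 2.15 Å for C4-C9 is 0.02 Å longer than the calculated value and counts as a hit. The bond being made ends as C4-C6 measuring 1.54 Å at the product end of the path, and on the way there the calculation finds C4-C6 measuring 2.18 Å at the transition state. The forecast of 2.10 Å for C4-C6 is 0.08 Å shorter than the calculated value and counts as a hit.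

How far the electronic reorganisation has come is a separate question from the distances. Throughout what comes next, charges are IAO charges and bond orders are Wiberg bond orders in the IAO basis, at B3LYP-D3(BJ)/def2-SVP. The migrating carbon is held by a bond order of 0.39 for C4-C6 at the transition state and a bond order of 0.36 for C4-C9. Within the three-carbon unit there is a bond order of 1.46 for C9-C7 beside a bond order of 1.09 for C7-C6. Expressed as progress, the two forming and breaking bonds have made 51% of their change in bond order on average. Concerning the place of the saddle point on the path, the blind forecast that the transition state would be central holds: the saddle point is central.

The energy remains. By way of convention, energies are given in electronic energy at ωB97M-V/def2-TZVP//B3LYP-D3(BJ)/def2-SVP in the gas phase, unless something else is named, and a barrier is counted from the minimum at the reactant end of the path. The two ends of the path are separated by a reaction energy in electronic energy between the minima at the two ends of the path at ωB97M-V/def2-TZVP//B3LYP-D3(BJ)/def2-SVP in the gas phase that comes to 24.3 kcal/mol. For the climb to the four-membered saddle point the computed result is a barrier in electronic energy above the minimum at the reactant end of the path at ωB97M-V/def2-TZVP//B3LYP-D3(BJ)/def2-SVP in the gas phase that comes to 79.0 kcal/mol. Set against that figure, the blind forecast of 48.0 kcal/mol for the barrier in electronic energy above the minimum at the reactant end of the path at ωB97M-V/def2-TZVP//B3LYP-D3(BJ)/def2-SVP in the gas phase lies 31.0 kcal/mol under the calculated value.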